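The bonds that have to break in `CC(C)C[C:6]1=[CH:1][CH2:8][C:2](=[O:4])[C@H:9]1C>>CC(C)C/[C:6]([CH:1]=[CH2:8])=[CH:9]/C.[C-:2]#[O+:4]` are C8-C2 and C9-C2, the two ring bonds on the carbonyl carbon C2. What gets made comes out of the bonds already there: C8-C1 rises to a double bond, C6-C9 rises to a double bond and C2-O4 rises to a triple bond, and C1-C6 drops to a single bond. The drawn ring has five atoms: C6, C1, C8, C2 and C9. C6 carries the branched alkyl chain and C9 carries the methyl group, and both groups stay on the open chain of the product. As drawn, from left to right, this step is a cheletropic loss of carbon monoxide from a cyclic ketone to a diene.

Anyone holding this ketone has plain questions. How high is the barrier to losing carbon monoxide? How far does that number differ from one level of theory to the next? And what does the reaction energy come to at each level?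

The saddle point and the minima on both sides were optimised at B3LYP-D3(BJ)/def2-SVP in the gas phase, and every other level here is a single point on those geometries. Energies are given in electronic energy at B3LYP-D3(BJ)/def2-SVP in the gas phase, unless something else is named, and a barrier is counted from the reactant at its lowest located minimum. The starting number for this step is a barrier of 57.4 kcal/mol in electronic energy above the reactant at its lowest located minimum at B3LYP-D3(BJ)/def2-SVP in the gas phase. The first single point brings a barrier of 53.4 kcal/mol in electronic energy above the reactant at its lowest located minimum at B3LYP-D3(BJ)/def2-TZVP//B3LYP-D3(BJ)/def2-SVP in the gas phase. The next one brings a barrier of 59.7 kcal/mol in electronic energy above the reactant at its lowest located minimum at M06-2X/6-31G(d)//B3LYP-D3(BJ)/def2-SVP in the gas phase. Its partner on the other basis set gives a barrier of 58.2 kcal/mol in electronic energy above the reactant at its lowest located minimum at M06-2X/def2-TZVP//B3LYP-D3(BJ)/def2-SVP in the gas phase. The last pair opens with a barrier of 66.6 kcal/mol in electronic energy above the reactant at its lowest located minimum at ωB97X-D/def2-SVP//B3LYP-D3(BJ)/def2-SVP in the gas phase. It closes with a barrier of 62.6 kcal/mol in electronic energy above the reactant at its lowest located minimum at ωB97X-D/def2-TZVP//B3LYP-D3(BJ)/def2-SVP in the gas phase.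

Now the far end of the step, the diene and carbon monoxide set against the ketone. Here the calculation arrives at a 30.8 kcal/mol reaction energy in electronic energy between the separate, relaxed molecules of the two sides at B3LYP-D3(BJ)/def2-SVP in the gas phase. The first single point brings a 24.3 kcal/mol reaction energy in electronic energy between the separate, relaxed molecules of the two sides at B3LYP-D3(BJ)/def2-TZVP//B3LYP-D3(BJ)/def2-SVP in the gas phase. The next one brings a 30.0 kcal/mol reaction energy in electronic energy between the separate, relaxed molecules of the two sides at M06-2X/6-31G(d)//B3LYP-D3(BJ)/def2-SVP in the gas phase. Its partner on the other basis set gives a 25.1 kcal/mol reaction energy in electronic energy between the separate, relaxed molecules of the two sides at M06-2X/def2-TZVP//B3LYP-D3(BJ)/def2-SVP in the gas phase. The last pair opens with a 35.7 kcal/mol reaction energy in electronic energy between the separate, relaxed molecules of the two sides at ωB97X-D/def2-SVP//B3LYP-D3(BJ)/def2-SVP in the gas phase. It closes with a 29.3 kcal/mol reaction energy in electronic energy between the separate, relaxed molecules of the two sides at ωB97X-D/def2-TZVP//B3LYP-D3(BJ)/def2-SVP in the gas phase.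

Back to the barrier, with each single point set against the level of the geometry, in the same order. Starting with the first single point, in electronic energy in the gas phase, the change from B3LYP-D3(BJ)/def2-SVP to B3LYP-D3(BJ)/def2-TZVP//B3LYP-D3(BJ)/def2-SVP lowers the barrier, counted from the reactant at its lowest located minimum, by 4.0 kcal/mol. For the next one, in electronic energy in the gas phase, the change from B3LYP-D3(BJ)/def2-SVP to M06-2X/6-31G(d)//B3LYP-D3(BJ)/def2-SVP raises the barrier, counted from the reactant at its lowest located minimum, by 2.4 kcal/mol. For its partner on the other basis set, in electronic energy in the gas phase, the change from B3LYP-D3(BJ)/def2-SVP to M06-2X/def2-TZVP//B3LYP-D3(BJ)/def2-SVP moves the barrier, counted from the reactant at its lowest located minimum, by 0.9 kcal/mol, which counts as about the same. Turning to the last pair, in electronic energy in the gas phase, the change from B3LYP-D3(BJ)/def2-SVP to ωB97X-D/def2-SVP//B3LYP-D3(BJ)/def2-SVP raises the barrier, counted from the reactant at its lowest located minimum, by 9.2 kcal/mol. And for the final single point, in electronic energy in the gas phase, the change from B3LYP-D3(BJ)/def2-SVP to ωB97X-D/def2-TZVP//B3LYP-D3(BJ)/def2-SVP raises the barrier, counted from the reactant at its lowest located minimum, by 5.2 kcal/mol.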